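Groups around the reacting atoms come first, read off the drawing: `CC(C)[c:10]1[cH:9]cc[c:8]([O:1][CH2:2][CH:3]=[CH2:4])[cH:5]1>>CC(C)[C:10]1=[CH:9]C=C[C:8](=[O:1])[C@H:5]1[CH2:4][CH:3]=[CH2:2]`. On the left, O1 sits on ring carbon C8 and carries the allyl chain C2, C3, C4, with C3 and C4 joined by a double bond. C5 is a ring carbon with one hydrogen, next to C8, and its other ring neighbour C10 bears the isopropyl group. On the right, C5 holds the chain through C4 and keeps its hydrogen, and C8 is a carbonyl carbon with O1. As drawn, C5-C4 forms and O1-C2 breaks. Around them, C3-C4 drops to a single bond, C2-C3 rises to a double bond, C8-O1 rises to a double bond, C5-C8 and C10-C5 drop to single bonds, and C9-C10 rises to a double bond.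

The step drawn here, read from left to right, is a Claisen-type [3,3]-sigmatropic rearrangement of an allyl vinyl or allyl aryl ether, sulfide or amine.

The ring of the transition state has six atoms, and its shape is a boat. A note on the bond numbers to come: charges are IAO charges and bond orders are Wiberg bond orders in the IAO basis.

The forecaster reasoned that the barrier would come mainly from breaking up the aromatic ring. The forecaster reasoned that a boat should cost extra over a chair because its two termini should be eclipsed. The forecaster judged that the effects of the isopropyl group on C10 would roughly cancel. The forecaster expected O1-C2 to lead because the stability of the allyl fragment and the oxygen lone pairs should aid that cleavage, while forming C5-C4 should demand disrupting the ring. The forecaster expected a central transition state and one continuous stage.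

Now the path. Energies from here on: what follows is electronic energy at B3LYP-D3(BJ)/def2-SVP in the gas phase, with each barrier counted from the minimum at the reactant end of the path, wherever nothing else is named. Watch C5-C4 and O1-C2: 50% into the stretch of the path in which the bonds change, the electronic energy at B3LYP-D3(BJ)/def2-SVP in the gas phase stands at 36.8 kcal/mol above the minimum at the reactant end of the path; C5-C4 is 2.31 Å long (bond order 0.30), O1-C2 is 2.13 Å long (0.31).

Where does the transition state lie? The transition state comes at 54% of the stretch of the path in which the bonds change. The blind forecast that the transition state would be central holds: at the transition state the two forming and breaking bonds stand, on average, at 54% of their change in bond order; under 40% counts as early and over 60% as late, so it is central; the per cent of the stretch measures something else, the place on the way.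

Do the bonds change together or one after the other? The blind forecast that O1-C2 would change before C5-C4 along the path holds: along the path C5-C4 lags behind O1-C2. For the two bonds, O1-C2 is half changed at 37% of the stretch of the path in which the bonds change, and C5-C4 is half changed at 64% of that stretch. The blind forecast that the path would run in one stage holds: along the path the bonds change in one stage.

How high is the saddle point? The calculation finds a barrier of 43.9 kcal/mol in electronic energy above the minimum at the reactant end of the path at ωB97M-V/def2-TZVP//B3LYP-D3(BJ)/def2-SVP in the gas phase. Beside it stands a barrier of 36.9 kcal/mol in electronic energy above the minimum at the reactant end of the path at B3LYP-D3(BJ)/def2-SVP in the gas phase. The blind forecast of 36.0 kcal/mol for the barrier in electronic energy above the minimum at the reactant end of the path at B3LYP-D3(BJ)/def2-SVP in the gas phase turned out 0.9 kcal/mol too low, which counts as a hit.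

Next stop, C5-C4 and O1-C2 again: 76% into the stretch of the path in which the bonds change, the electronic energy at B3LYP-D3(BJ)/def2-SVP in the gas phase stands at 33.0 kcal/mol above the minimum at the reactant end of the path; C5-C4 is 2.00 Å long (bond order 0.63), O1-C2 is 2.38 Å long (0.10). At 76% of that stretch the path is not yet at its end: the energy there lies 22.5 kcal/mol above the minimum at the product end of the path. The calculation gives a 10.5 kcal/mol reaction energy in electronic energy between the minima at the two ends of the path at B3LYP-D3(BJ)/def2-SVP in the gas phase.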